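In `CO/[CH:9]=[CH:1]/[CH2:2][B:3](Cl)Cl>>CO[C@@H:9]([CH:1]=[CH2:2])[B:3](Cl)Cl` the bond to make is B3-C9 and the bond to break is B3-C2. The step drawn here, read from left to right, is a 1,3-borotropic shift of an allylboron compound.

The starting material, `CO/[CH:9]=[CH:1]/[CH2:2][B:3](Cl)Cl`, is a chain of three carbons, C9, C1 and C2, with the double bond between C9 and C1. C2 is a methylene carbon, and it holds the boron atom B3. C9 stands at the other end of the chain and carries one hydrogen and a methoxy group, joined through its oxygen. C1, in the middle, carries one hydrogen. The double bond is drawn with the methoxy group and C2 on opposite sides. B3 carries two chlorine atoms and has C2 as its one carbon neighbour.

The product, `[CH2:2]=[CH:1][C@H:9](OC)[B:3](Cl)Cl`, holds the same atoms in a new arrangement. B3 sits on C9, still with its two chlorines. C9 is now a saturated carbon with four different groups on it: its hydrogen, the methoxy group, B3 and C1. It is drawn as a stereocentre, and the starting material has none. C2 is now the methylene end of a vinyl group, bonded to C1 and two hydrogens.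

Now the bookkeeping, bond by bond. B3-C9 forms. B3-C2 breaks. C2-C1 rises to a double bond. C1-C9 drops to a single bond. That makes four bonds to watch among four labelled atoms, and the three carbons stay linked in one line, C9 to C1 to C2, on both sides of the arrow. Nothing enters and nothing leaves, so starting material and product are isomers. Every hydrogen stays on its carbon, the methoxy group stays on C9, and the chlorines stay on B3.

At the reacting atoms, then, the carbon that takes up boron bears the methoxy group and a hydrogen. The carbon that gives up boron bears two hydrogens. The carbon between them bears one hydrogen. Boron itself bears its two chlorines from start to finish.

At B3LYP-D3(BJ)/def2-SVP in the gas phase: electronic energies, counted from the minimum at the reactant end of the path; a bond's progress is the share made of its change in Wiberg bond order between the path's two ends. The step has a barrier of 33.4 kcal/mol and a reaction energy of +13.4 kcal/mol. At the saddle point B3-C9 measures 1.71 Å (bond order 0.69) and B3-C2 measures 1.98 Å (bond order 0.48). The 142 steps of its class, computed alike, have a median of 54% for how far the two forming and breaking bonds have come at the saddle point, and eight of ten lie between 50% and 59%; here it is 62% on the mean: this step lies over the upper end of that span. Of these steps the half with a reaction energy of +4.5 kcal/mol or under has its saddle points at a median of 52%, the other half at 54%: in this class the bonds have come less far at the saddle points of the less uphill steps; this step is of the more uphill half. Taken class by class, 159 classes computed alike: the classes' saddle points lie at a median of 26% in the third with the most downhill median reaction energies (-108.0 kcal/mol to -34.6 kcal/mol), 39% in the middle third, 51% in the third at the uphill end (-9.5 kcal/mol to +38.3 kcal/mol); this step's class, at +4.5 kcal/mol, belongs to the last third; for related steps textbooks know this direction, the more downhill the earlier the saddle point, as the Hammond postulate. In this step's class the bonds have come within 5 points of the class's median in eight of ten or more of the steps: so much to allow for on a next step of the class; less far the less uphill that next step is.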